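Which bonds have to be made and broken, and between which labelled atoms, in `C[C@@H:3]1[C:9](=O)[CH:1]=[C:6]1[N+](=O)[O-]>>C/[CH:3]=[C:6](\[N+](=O)[O-])[CH:1]=[C:9]=O`?

As drawn, from left to right, this step is an electrocyclic ring opening of a cyclobutenone to a vinylketene.

C9-C3 breaks, and the ring opens there. No link appears between atoms that were apart in the reactant. C6-C3 rises to a double bond, C9-C1 rises to a double bond, and C1-C6 drops to a single bond.

The reactant is a four-membered carbon ring with a ketone group, a ring double bond, a methyl group and a nitro group. In it, C9 is the carbonyl carbon, bonded to C3 and C1. C3 carries the methyl group and a hydrogen and is a stereocentre as drawn. C1 carries a hydrogen, and C6 carries the nitro group. The product is an open chain, with the methyl group at the C3 end and the ketene oxygen at the other end, on C9.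

All energies are electronic energies in the gas phase; one set of geometries, optimised at B3LYP-D3(BJ)/def2-SVP, serves both levels; a reaction energy is the difference between the minima at the two ends of the path. At B3LYP-D3(BJ)/def2-SVP this step's reaction energy is -8.3 kcal/mol; at B3LYP-D3(BJ)/def2-TZVP it is -9.0 kcal/mol: a shift of -0.7 kcal/mol. For this class (127 counted steps), the median shift is -1.7 kcal/mol and eight of ten fall between -2.2 kcal/mol and -1.0 kcal/mol; this step, one of those counted, lies over that span. For a further step of this class, the reaction energy at B3LYP-D3(BJ)/def2-TZVP is estimated as the one at B3LYP-D3(BJ)/def2-SVP less 1.7 kcal/mol, usually to within 0.7 kcal/mol, that span's farthest reach from its median; what the margin covers is the shift's spread among the counted steps, not the error of either level. For this step the rule yields -8.3 kcal/mol less 1.7 kcal/mol, that is -10.0 kcal/mol, where B3LYP-D3(BJ)/def2-TZVP gives -9.0 kcal/mol; 1.0 kcal/mol apart, outside the margin.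

How often such an estimate holds was counted on some computed cases of the class; for further cases it may hold less often.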